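A: A first thought starts from this drawing alone: `CC(=O)O[C@@H:9]1[C:3](=O)[CH:5]=[C:1]1Cl>>CC(=O)O/[CH:9]=[C:1](/Cl)[CH:5]=[C:3]=O`. The forecaster thought at once of the acetoxy group on C9.

B: Name the step for me.

A: The step drawn here, read from left to right, is an electrocyclic ring opening of a cyclobutenone to a vinylketene.

B: What can be read off the drawing?

A: The ring has four members: C1, C3, C5 and C9. C3 carries the carbonyl oxygen, C9 carries the acetoxy group and a hydrogen, and C1 carries the chlorine. C5 and C1 share the ring double bond. C3-C9 breaks. On the right, C9 and C1 are joined by a double bond, C5-C1 has dropped to a single bond, and C3 is the ketene carbon, doubly bonded to C5.

B: What role did the acetoxy group have in the forecaster's reasoning?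

A: The forecaster reasoned that the acetoxy oxygen would act as a lone-pair donor. It reasoned that the group would rotate outward during the stretch (a mistake, since the drawn product has the group cis to C5, which means inward rotation), and that its lone pair would mix with the antibonding combination of the breaking bond. On the premise of outward rotation, that mixing should lower the barrier relative to a cyclobutenone without the substituent. The forecaster assumed that opening the four-membered ring would also help keep the barrier down.

B: And the geometry of the saddle point?

A: The forecaster judged that the breaking bond should be stretched only partway there, with the rotation at C9 incomplete. It expected a central transition state. It guessed a figure for the barrier and one for C3-C9.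

B: Then let us have the energies.

A: For the energies, the level is ωB97M-V/def2-TZVP//B3LYP-D3(BJ)/def2-SVP in the gas phase and the energies are given in free energy (harmonic, 1 atm), unless something else is named; a barrier is counted from the reactant at its lowest located minimum.

B: What does the step cost?

A: The calculation arrives at a 32.6 kcal/mol barrier in free energy (harmonic, 1 atm) above the reactant at its lowest located minimum at ωB97M-V/def2-TZVP//B3LYP-D3(BJ)/def2-SVP in the gas phase. The blind forecast of 26.0 kcal/mol for the barrier in free energy (harmonic, 1 atm) above the reactant at its lowest located minimum at ωB97M-V/def2-TZVP//B3LYP-D3(BJ)/def2-SVP in the gas phase came out 6.6 kcal/mol too low.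

B: And across the whole step?

A: The two sides are related by a reaction energy in free energy (harmonic, 1 atm) between the separate, relaxed molecules of the two sides at ωB97M-V/def2-TZVP//B3LYP-D3(BJ)/def2-SVP in the gas phase that comes to -3.2 kcal/mol.

B: Now the breaking bond.

A: The optimised structures have a C3-C9 distance of 1.57 Å at the reactant end of the path and a C3-C9 distance of 2.12 Å at the transition state. The forecast of 2.15 Å for C3-C9 came out 0.03 Å too long, which counts as a hit.

B: How do the bonds stand at that point?

A: Charges are IAO charges and bond orders are Wiberg bond orders in the IAO basis, at B3LYP-D3(BJ)/def2-SVP. The structure shows a C3-C9 bond order of 0.39 at the transition state, beside a C3-C5 bond order of 1.32. The remaining pair shows a C1-C9 bond order of 1.28 and a C5-C1 bond order of 1.40. C3-C9 has covered 60% of the way to its product bond order.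

B: What about the charges at the two ends of the breaking bond?

A: The computed values start with C3 with a charge of 0.37 e at the reactant end of the path, beside C9 with a charge of 0.02 e. Next come C3 with a charge of 0.41 e at the transition state and C9 with a charge of -0.05 e.

B: What is the form of the path, and what does the transition state look like?

A: The path has a single stage. The blind forecast that the transition state would be central holds: this is a central transition state.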